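What do the drawn structures give away, before any number is asked for? The reaction as drawn is `C[C:6](=O)[NH2:9].C[C:2](O)=[C:3](C)C>>C[C:6](=O)[C@@:2](C)(O)[C:3](C)(C)[NH2:9]`. C6 carries a methyl group, a carbonyl oxygen and the nitrogen N9, so it is the carbonyl carbon of an amide. C2 carries a methyl group and a hydroxyl group and is double-bonded to C3. C3 carries two methyl groups. On the right of the arrow, C6 keeps its methyl group and its carbonyl oxygen and stands on C2, while N9 stands on C3 next to the two methyl groups. The hydroxyl group stays on C2. What must change can be counted off these drawings. Two bonds form, C2-C6 and C3-N9, one breaks, C6-N9, and C2-C3 drops to a single bond. At the transition state the reacting atoms C2, C3, N9 and C6 form a ring of four atoms. The drawings say neither what this costs nor in what sequence it happens, and those questions stay open here.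

What could be guessed from the structures alone? The forecaster reasoned that the polarity was unfavourable. It argued that the hydroxyl-bearing C2 would be the electron-poor end of the enol, and that it would have to bond to the electrophilic C6. The forecaster thought the amide nitrogen would be a poor leaving group, since its lone pair was tied up with the carbonyl. From those costs the forecaster guessed a figure for the barrier. The forecaster expected C6 to be the most reactive site. It reasoned that the C2-C6 contact would develop first and that C6-N9 would lengthen only then. Such staggering should give a path in two stages through one saddle point. The forecaster assumed that the costly cleavage and the C3-N9 formation would come after the first contact, and it concluded that the transition state would sit around the middle of the path.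

What has to be settled now is the height of the path and where its top lies, and for that the terms must be fixed. Energies are given in electronic energy at B3LYP-D3(BJ)/def2-SVP in the gas phase, unless something else is named, and a barrier is counted from the complex of the two partners. By bond order is meant the Wiberg bond order in the IAO basis.

Where, then, is the saddle point? The transition state lies at 35% of the stretch of the path in which the bonds change. What do the three bonds around the ring look like there? 35% into the stretch of the path in which the bonds change, the electronic energy at B3LYP-D3(BJ)/def2-SVP in the gas phase stands at 61.4 kcal/mol above the complex of the two partners; C2-C6 is 1.86 Å long (bond order 0.54), C3-N9 is 2.09 Å long (0.32), C6-N9 is 1.56 Å long (0.82).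

How high is that climb when it is stated as a barrier? The calculation arrives at a barrier in electronic energy above the complex of the two partners at B3LYP-D3(BJ)/def2-SVP in the gas phase that comes to 61.4 kcal/mol. Beside it stands a barrier in electronic energy above the complex of the two partners at ωB97M-V/def2-TZVP//B3LYP-D3(BJ)/def2-SVP in the gas phase that comes to 61.5 kcal/mol. On the height of the climb, the blind forecast of 55.0 kcal/mol for the barrier in electronic energy above the complex of the two partners at B3LYP-D3(BJ)/def2-SVP in the gas phase came out 6.4 kcal/mol too low.

How far have the bond changes come at the saddle point? The blind forecast that the transition state would be central holds: judged by how far the bond changes have come, the transition state is central. And how do the bonds stand against each other there? C2-C6 is further along than C6-N9 at the transition state, and at the transition state, C3-N9 is less advanced than C2-C6. For the remaining pair, at the transition state, C6-N9 and C3-N9 are about equally far along.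

Do the bonds change together or one after the other? C2-C6 reaches half of its change at 31% of the stretch of the path in which the bonds change, C3-N9 reaches half of its change at 42% of that stretch, and C6-N9 reaches half of its change at 59% of that stretch. Concerning the sequence of the two bonds at C6, the blind forecast that C2-C6 would change before C6-N9 along the path holds: along the path C6-N9 lags behind C2-C6. How many stages does the path run through? The forecast that the path would run in two stages does not hold: the path has a single stage.

What remains of C6-N9 further on, and how long are C2-C6 and C3-N9 there? 99% into the stretch of the path in which the bonds change, the electronic energy at B3LYP-D3(BJ)/def2-SVP in the gas phase stands at 15.9 kcal/mol above the complex of the two partners; C2-C6 is 1.57 Å long (bond order 0.89), C3-N9 is 1.49 Å long (0.97), C6-N9 is 2.22 Å long (0.12). At 99% of that stretch the path is not yet at its end: the energy there lies 7.5 kcal/mol above the minimum at the product end of the path. The whole step has a reaction energy of 8.4 kcal/mol in electronic energy between the minima at the two ends of the path at B3LYP-D3(BJ)/def2-SVP in the gas phase.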